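What can be read off the drawings before any number is asked for? Take the aminomethyl member, `C[CH2:6][C:9](=O)CN.[CH2:8]=[CH2:5]>>C[CH2:6][CH2:8][CH2:5][C:9](=O)CN`. The ketone `C[CH2:6][C:9](=O)CN` has its carbonyl carbon C9 bonded to the methylene carbon C6 of an ethyl group, and ethene `[CH2:8]=[CH2:5]` supplies C5 and C8. In the product `C[CH2:6][CH2:8][CH2:5][C:9](=O)CN` the two ethene carbons sit between C9 and C6. So C5-C9 forms, C8-C6 forms, C6-C9 breaks, and C5-C8 drops to a single bond. The four reacting atoms make a ring of four atoms at the transition state, and this holds for every member.

What differs from member to member? Only the group on C9, on the side opposite to C6. It is bonded directly to one of the four reacting atoms. In the aminomethyl member a saturated carbon that carries an amino group is attached to C9. In the carbamimidoyl member, `[H]/N=C(\N)[C:9](=O)[CH2:6]C`, and in the iminomethyl (trans) member, `[H]/N=C/[C:9](=O)[CH2:6]C`, the atom attached to C9 is a carbon doubly bonded to nitrogen. In the diazenyl (cis) member, `[H]/N=N\[C:9](=O)[CH2:6]C`, and in the methylideneamino member, `C=N[C:9](=O)[CH2:6]C`, the atom attached to C9 is a nitrogen that is part of a double bond. As drawn, then, there are three groups: one saturated carbon neighbour, two unsaturated carbon neighbours, two unsaturated nitrogen neighbours.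

Before any energy is quoted, what has to be known about it? On the convention: the level is B3LYP-D3/TZVP in the gas phase and the energies are given in electronic energy, unless something else is named; a barrier is counted from the separate reactants, each as the data set optimised it on its own. The energies are the RGD1 data set's own, at B3LYP-D3/TZVP; the set assigned each saddle point to its reaction with a trained classifier and reports no path followed from any of them at a DFT level; bond orders and charges are ours, at B3LYP-D3(BJ)/def2-SVP on the data set's geometries.

How high is the barrier, and does the grouping by neighbour atom show in it? Going from the saturated neighbour to an unsaturated carbon one, the barrier in electronic energy at B3LYP-D3/TZVP in the gas phase (above the separate reactants, each as the data set optimised it on its own) for the carbamimidoyl member, 67.0 kcal/mol, is lower than that for the aminomethyl member, 70.8 kcal/mol. Going on to a nitrogen neighbour, the barrier in electronic energy at B3LYP-D3/TZVP in the gas phase (above the separate reactants, each as the data set optimised it on its own) for the carbamimidoyl member, 67.0 kcal/mol, and that for the diazenyl (cis) member, 66.1 kcal/mol, are about the same. What of the two nitrogen neighbours set side by side? The computed answer is that the barrier in electronic energy at B3LYP-D3/TZVP in the gas phase (above the separate reactants, each as the data set optimised it on its own) for the methylideneamino member, 74.8 kcal/mol, is higher than that for the diazenyl (cis) member, 66.1 kcal/mol. And the second carbon neighbour against that member: the barrier in electronic energy at B3LYP-D3/TZVP in the gas phase (above the separate reactants, each as the data set optimised it on its own) for the iminomethyl (trans) member, 67.7 kcal/mol, is lower than that for the methylideneamino member, 74.8 kcal/mol. The spread of the whole set comes out as a range of 8.7 kcal/mol between the smallest and the largest value of the barrier in electronic energy at B3LYP-D3/TZVP in the gas phase (above the separate reactants, each as the data set optimised it on its own) in the series.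

Which other quantity varies from member to member? The reaction energy is the natural thing to ask about at this point. The five values stand as follows, in rising order of the reaction energy in electronic energy at B3LYP-D3/TZVP in the gas phase (between the molecules of the two sides, each as the data set optimised it on its own): the aminomethyl member, -23.5 kcal/mol, and the methylideneamino member, -23.5 kcal/mol, and the diazenyl (cis) member, -23.3 kcal/mol, and the iminomethyl (trans) member, -23.3 kcal/mol, and the carbamimidoyl member, -23.1 kcal/mol, about the same.

The next question concerns the saddle point itself. What do charge and bond progress mean in this text? For both, the charges are IAO charges and the bond orders are of Wiberg's kind, in the IAO basis, at B3LYP-D3(BJ)/def2-SVP on the data set's geometries. Where does the saddle point sit between the two sides? According to the calculation, the transition state is central in all five members. Which of the two new bonds has come further? For the member with the saturated neighbour, C5-C9 is further along than C8-C6 at the transition state of the aminomethyl member, and at the transition state of the aminomethyl member, C5-C9 is further along than C6-C9. For the methylideneamino member two statements can be made: at the transition state of the methylideneamino member, C5-C9 is further along than C8-C6, and at the transition state of the methylideneamino member, C8-C6 is less advanced than C6-C9.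

How long is the breaking bond in each saddle point? The optimised structures give, in rising order of the length of C6-C9 at the transition state: the diazenyl (cis) member, 1.89 Å; the aminomethyl member, 1.93 Å, and the carbamimidoyl member, 1.93 Å, and the methylideneamino member, 1.93 Å, about the same; the iminomethyl (trans) member, 1.99 Å.

The varied group is bonded to C9. What charge does that atom carry at the saddle point? The five values are, in rising order of the charge on C9 at the transition state: the carbamimidoyl member, 0.31 e, and the iminomethyl (trans) member, 0.31 e, and the aminomethyl member, 0.32 e, about the same; the diazenyl (cis) member, 0.36 e; the methylideneamino member, 0.41 e. Does the charge on C9 go along with the barrier?

Among the five members, in four of the six pairs that differ in both, the lower barrier in electronic energy at B3LYP-D3/TZVP in the gas phase goes with the less positive charge on C9 at the transition state, in the other two with the more positive: the two do not go one way together; in two further pairs the barrier differs though that charge does not.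

That leaves the distance between C8 and C6. The optimised saddle points show a C8-C6 distance of 2.31 Å at the transition state of the aminomethyl member, a C8-C6 distance of 2.34 Å at the transition state of the carbamimidoyl member and a C8-C6 distance of 2.31 Å at the transition state of the diazenyl (cis) member. The remaining two show a C8-C6 distance of 2.30 Å at the transition state of the methylideneamino member and a C8-C6 distance of 2.41 Å at the transition state of the iminomethyl (trans) member. Does this distance go along with the barrier?

Among the five members, in three of the four pairs that differ in both, the lower barrier in electronic energy at B3LYP-D3/TZVP in the gas phase goes with the longer C8-C6 distance at the transition state, in the other one with the shorter; in four further pairs the barrier differs though that distance does not.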